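`[N-:2]=[N+:8]=[O:7].Fc1ccc(C[C:5]#[CH:9])cc1`

Which groups stand at the reacting atoms of this step, and which bonds are new on the product side? C5 carries a methylene group that links it to a para-fluorophenyl ring, and C9 carries a hydrogen, in the step `[N-:2]=[N+:8]=[O:7].Fc1ccc(C[C:5]#[CH:9])cc1>>Fc1ccc(C[c:5]2[n:2][n:8][o:7][cH:9]2)cc1`. As drawn, from left to right, this step is a 1,3-dipolar cycloaddition of nitrous oxide to an alkyne. The left side holds two molecules. Nitrous oxide is a chain of three atoms, N2, N8 and O7, with N8 in the middle, the formal negative charge on N2 and the formal positive charge on N8. The other molecule is a terminal alkyne, its triple bond joining C5 and C9 at the end of the carbon chain. The right side holds one molecule with no formal charges, whose ring of five atoms runs C5, N2, N8, O7, C9 and back to C5. Two bonds form: O7-C9 joins the oxygen end of the chain to the hydrogen-bearing carbon, and N2-C5 joins the nitrogen end to the carbon with the methylene group. No drawn bond is lost outright. C9-C5, a triple bond on the left, is a ring bond on the right, and O7-N8 and N8-N2, both drawn double in nitrous oxide, are ring bonds there as well. A reaction energy is the difference between the separate, relaxed molecules of the two sides; all energies are electronic energies in the gas phase; one set of geometries, optimised at B3LYP-D3(BJ)/def2-SVP, serves both levels. This step's reaction energy is -43.3 kcal/mol at M06-2X/def2-TZVP and -46.4 kcal/mol at ωB97M-V/def2-TZVP; that is a shift of -3.1 kcal/mol. For this class (119 counted steps), the median shift is -3.3 kcal/mol, with eight of ten between -3.9 kcal/mol and -3.0 kcal/mol; this step is among those counted and lies inside that span. With a further step of this class in hand, take 3.3 kcal/mol off the value at M06-2X/def2-TZVP, and the result estimates that step's reaction energy at ωB97M-V/def2-TZVP, give or take 0.6 kcal/mol, that span's farthest reach from its median; such a margin covers the move from one level to the other and says nothing of the error left at the second. This step by the rule: -43.3 kcal/mol less 3.3 kcal/mol comes to -46.6 kcal/mol, against -46.4 kcal/mol at ωB97M-V/def2-TZVP, 0.2 kcal/mol away, inside the margin; the rule aside, 3.1 kcal/mol separates the value at M06-2X/def2-TZVP from the value at ωB97M-V/def2-TZVP.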